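Start with what you can read off the drawing: one end of a carbon-carbon double bond carries two methyl groups, and the other end carries one methyl group and an ester group. Here is the reaction, with its reacting atoms labelled: `C[O:2][C:6](=O)[C:4](C)=[C:1](C)C>>C[O:2][C:1](C)(C)[C:4](C)=[C:6]=O`.

A carbon-oxygen bond forms, a carbon-oxygen bond breaks, a carbon-carbon single bond becomes a double bond and a carbon-carbon double bond becomes a single bond: this pattern the step shares with the other members of its class, steps that start from one molecule, all from two public data sets, all recomputed alike. In the steps of one class the same bonds change and the same ones share an atom; the members have at most 10 non-hydrogen atoms.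

What is the reactant? It is a methyl ester whose carbonyl carbon is bonded directly to the double bond. In the labels, C1 is the end with two methyl groups and C4 the end with the ester group. C6 is the carbonyl carbon, and O2 is the oxygen that joins C6 to the methyl group of the ester.

Which bonds change? The C6-O2 bond breaks and the C1-O2 bond forms, which hands the methoxy group from C6 to C1. In the same step C4-C1 drops to a single bond and C6-C4 rises to a double bond. At the saddle point, C1, O2, C6 and C4 make up a ring of four atoms. And what do you get? A ketene: C6 now has double bonds to its oxygen and to C4, and C1 now bears the methoxy group beside its two methyl groups.

Geometries from B3LYP-D3(BJ)/def2-SVP; on them electronic energies in the gas phase, barriers from the minimum at the reactant end of the path. This step's barrier reads 52.5 kcal/mol at B3LYP-D3(BJ)/def2-SVP and 55.1 kcal/mol at ωB97M-V/def2-TZVP, a move by +2.6 kcal/mol. Eight of ten of the 302 steps of its class computed alike show a move between -1.5 kcal/mol and +4.4 kcal/mol, with a median of +0.7 kcal/mol: this step lies inside that span. A median move of +0.7 kcal/mol is less than the scatter around it: the allowance counts for more than the median; take the barrier at B3LYP-D3(BJ)/def2-SVP of a next step computed alike and add the median of its class; the barrier at ωB97M-V/def2-TZVP should lie within 3.7 kcal/mol of that: the sum lay that near in eight of ten or more of the steps counted. This step's own barriers, 52.5 kcal/mol at B3LYP-D3(BJ)/def2-SVP and 55.1 kcal/mol at ωB97M-V/def2-TZVP, differ by 2.6 kcal/mol; once the median is added the distance is 1.9 kcal/mol (the sum: 53.2 kcal/mol): within the allowance. The 302 steps counted include this step.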